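Begin with the groups on the reacting atoms in `C[C:3]#[N+:5][CH2-:6].C[C:7](C)=[N:4]c1ccco1>>C[C:3]1=[N:5][CH2:6][N:4](c2ccco2)[C:7]1(C)C`. On the left, C3 carries a methyl group and a triple bond to N5, and N5 carries the methylene end C6. N5 bears the formal positive charge and C6 the formal negative one. In the other molecule, C7 carries two methyl groups and a double bond to N4, and N4 carries a furan ring through the ring carbon next to the oxygen. What must change? C3-C7 forms and C6-N4 forms, so a five-membered ring closes, made of C3, N5, C6, N4 and C7. C7-N4 drops to a single bond, and C3-N5 drops to a double bond. The furan ring stays on N4, outside the new ring, and the three methyl groups stay where they are drawn. The step drawn here, read from left to right, is a 1,3-dipolar cycloaddition of a nitrile ylide to an imine.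

A sceptic now has to ask how high the barrier is, and then how much of any such number belongs to the level that produced it. The saddle point and the minima on both sides were optimised at B3LYP-D3(BJ)/def2-SVP, and every other level here is a single point on those geometries. The setting, unless another is named: electronic energy, B3LYP-D3(BJ)/def2-SVP, the gas phase, with a barrier measured from the separated molecules.

What does each other level do to the barrier? Take them one functional after another, and begin with a new basis set. Set against B3LYP-D3(BJ)/def2-SVP, B3LYP-D3(BJ)/def2-TZVP//B3LYP-D3(BJ)/def2-SVP raises the barrier, counted from the separated molecules, by 2.1 kcal/mol; both barriers are in electronic energy in the gas phase. Now the next functional, with the basis set of the geometry. Set against B3LYP-D3(BJ)/def2-SVP, PBE0-D3(BJ)/def2-SVP//B3LYP-D3(BJ)/def2-SVP lowers the barrier, counted from the separated molecules, by 1.4 kcal/mol; both barriers are in electronic energy in the gas phase. And the same functional with the other basis set? Set against B3LYP-D3(BJ)/def2-SVP, PBE0-D3(BJ)/def2-TZVP//B3LYP-D3(BJ)/def2-SVP moves the barrier, counted from the separated molecules, by 0.5 kcal/mol: the two values count as about the same; both barriers are in electronic energy in the gas phase. Two levels remain. Set against B3LYP-D3(BJ)/def2-SVP, ωB97M-V/def2-TZVP//B3LYP-D3(BJ)/def2-SVP raises the barrier, counted from the separated molecules, by 1.2 kcal/mol; both barriers are in electronic energy in the gas phase. Set against B3LYP-D3(BJ)/def2-SVP, ωB97X-D/def2-SVP//B3LYP-D3(BJ)/def2-SVP moves the barrier, counted from the separated molecules, by 0.8 kcal/mol: the two values count as about the same; both barriers are in electronic energy in the gas phase.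

Those are differences, and a careful reader still wants the barriers themselves. The starting value is a barrier of 3.1 kcal/mol at B3LYP-D3(BJ)/def2-SVP in the gas phase, in electronic energy, above the separated molecules. Next stands a barrier of 5.2 kcal/mol at B3LYP-D3(BJ)/def2-TZVP//B3LYP-D3(BJ)/def2-SVP in the gas phase, in electronic energy, above the separated molecules. Where does the count begin, at the separated molecules or at the complex of the two partners? The calculation has a barrier of 1.7 kcal/mol at PBE0-D3(BJ)/def2-SVP//B3LYP-D3(BJ)/def2-SVP in the gas phase, in electronic energy, above the separated molecules and a barrier of 9.0 kcal/mol at PBE0-D3(BJ)/def2-SVP//B3LYP-D3(BJ)/def2-SVP in the gas phase, in electronic energy, above the complex of the two partners. The depth of the complex is no sharp number here: in a double-zeta basis close partners borrow each other's basis functions, and that lowers both the complex and the transition state by a few kcal/mol against the separated molecules. Then comes a barrier of 3.6 kcal/mol at PBE0-D3(BJ)/def2-TZVP//B3LYP-D3(BJ)/def2-SVP in the gas phase, in electronic energy, above the separated molecules. The next entry is a barrier of 4.3 kcal/mol at ωB97M-V/def2-TZVP//B3LYP-D3(BJ)/def2-SVP in the gas phase, in electronic energy, above the separated molecules. The last barrier is a barrier of 3.9 kcal/mol at ωB97X-D/def2-SVP//B3LYP-D3(BJ)/def2-SVP in the gas phase, in electronic energy, above the separated molecules.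

One question is left: what is the energy of the whole step, product against reactants, at each of these levels? The first pair of levels brings a reaction energy of -60.9 kcal/mol at B3LYP-D3(BJ)/def2-SVP in the gas phase, in electronic energy, between the separate, relaxed molecules of the two sides and a reaction energy of -55.2 kcal/mol at B3LYP-D3(BJ)/def2-TZVP//B3LYP-D3(BJ)/def2-SVP in the gas phase, in electronic energy, between the separate, relaxed molecules of the two sides. The next pair brings a reaction energy of -70.8 kcal/mol at PBE0-D3(BJ)/def2-SVP//B3LYP-D3(BJ)/def2-SVP in the gas phase, in electronic energy, between the separate, relaxed molecules of the two sides and a reaction energy of -66.2 kcal/mol at PBE0-D3(BJ)/def2-TZVP//B3LYP-D3(BJ)/def2-SVP in the gas phase, in electronic energy, between the separate, relaxed molecules of the two sides. The remaining two show a reaction energy of -68.3 kcal/mol at ωB97M-V/def2-TZVP//B3LYP-D3(BJ)/def2-SVP in the gas phase, in electronic energy, between the separate, relaxed molecules of the two sides and a reaction energy of -71.7 kcal/mol at ωB97X-D/def2-SVP//B3LYP-D3(BJ)/def2-SVP in the gas phase, in electronic energy, between the separate, relaxed molecules of the two sides.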